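In `C=[C:5](C)[CH3:8]` the alkene carbon C5 carries a methylene end, one methyl group and a second methyl group whose carbon is C8. In `C[NH:4][NH:9]O` two nitrogens stand side by side: N4 bears a methyl group and one hydrogen, and N9 bears a hydroxyl group and the hydrogen H9. The step is `C=[C:5](C)[CH3:8].C[NH:4][NH:9]O>>C=[C:5](C)[N@H+:4](C)[N-:9]O.[CH4:8]`. Four bonds change in it. N4-C5 forms and H9-C8 forms; C8-C5 breaks and N9-H9 breaks. The carbon C8 leaves as methane, `[CH4:8]`, and C5 keeps its methylene end while carrying N4 in place of C8. The nitrogen-nitrogen bond stays. N4 keeps its own hydrogen and carries a positive formal charge, while N9 carries a negative formal charge, so `C=C(C)[N@H+](C)[N-]O` as drawn holds both charges in one neutral molecule.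

The saddle point that links these two sides was optimised at B3LYP-D3(BJ)/def2-SVP in the gas phase, and the minima on both sides come from that same level. Every other level named here is a single point on those geometries. What does a change of level do to the barrier? How high is the saddle point at each level? And what energy separates the two sides? What follows is electronic energy at B3LYP-D3(BJ)/def2-SVP in the gas phase wherever nothing else is named, with each barrier counted from the separated molecules.

One pair of levels shares its basis set and differs by the dispersion term alone. At B3LYP-D3(BJ)/def2-SVP, in electronic energy, the D3(BJ) dispersion term lowers the barrier, counted from the separated molecules, by 8.6 kcal/mol. The remaining level differs in both the name of the method and the basis set. Set against B3LYP-D3(BJ)/def2-SVP, ωB97M-V/def2-TZVP//B3LYP-D3(BJ)/def2-SVP raises the barrier, counted from the separated molecules, by 6.1 kcal/mol, both in electronic energy in the gas phase. How high, then, is the saddle point itself? On the geometries optimised at B3LYP-D3(BJ)/def2-SVP, the saddle point's and those of the minima on both sides, the barrier in electronic energy above the separated molecules in the gas phase comes to 80.7 kcal/mol at B3LYP-D3(BJ)/def2-SVP, 89.3 kcal/mol at B3LYP/def2-SVP and 86.8 kcal/mol at ωB97M-V/def2-TZVP.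

The same three levels apply to the two ends of the step, the separated reactants and the separated products, methane among them. In the calculation the step carries a 41.9 kcal/mol reaction energy in electronic energy between the separate, relaxed molecules of the two sides at B3LYP-D3(BJ)/def2-SVP in the gas phase. Next in the same order stands a 44.4 kcal/mol reaction energy in electronic energy between the separate, relaxed molecules of the two sides at B3LYP/def2-SVP//B3LYP-D3(BJ)/def2-SVP in the gas phase. Closing the series comes a 40.7 kcal/mol reaction energy in electronic energy between the separate, relaxed molecules of the two sides at ωB97M-V/def2-TZVP//B3LYP-D3(BJ)/def2-SVP in the gas phase.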